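`C[CH2:9]C.C=[C-:5]/[NH+:7]=[N:3]\O`

Your task today: C9-C5 has to form, N3-H9 has to form, and C9-H9 has to break in `C[CH2:9]C.C=[C-:5]/[NH+:7]=[N:3]\O>>C=[C:5]([NH:7][NH:3]O)[CH:9](C)C`. Sorted by what happens to the bonds, this step stands with steps that start from two molecules, from a public data set, recomputed alike, in which likewise a carbon-carbon bond forms, a hydrogen-nitrogen bond forms, a carbon-hydrogen bond breaks and a nitrogen-nitrogen double bond becomes a single bond. Membership goes by the changing bonds and by which of them share an atom, not by what else the molecules bear; the largest member has 9 non-hydrogen atoms. What are the two molecules? On one side you have propane, and the reacting atom C9 is its central carbon, bonded to two methyl groups and carrying H9. On the other side you have an open chain of five heavy atoms: a methylene end double-bonded to C5, then N7, N3 and a hydroxyl oxygen. C5 carries the formal negative charge and bears no hydrogen. N7 carries the formal positive charge and one hydrogen, and N3 bears the hydroxyl group. Which bonds form, and which breaks? C9-C5 forms between the central carbon of propane and the anionic carbon, N3-H9 forms, and C9-H9 breaks. N3-N7 drops to a single bond. What is new in the product? C5 now bears an isopropyl group beside its methylene, N3 bears the former H9 next to the hydroxyl group, and the formal charges are gone. Gas phase, electronic energies, barriers from the separated molecules; the geometries come from B3LYP-D3(BJ)/def2-SVP. This step's barrier is 33.8 kcal/mol at B3LYP-D3(BJ)/def2-SVP and 33.6 kcal/mol at ωB97M-V/def2-TZVP: it moves by -0.2 kcal/mol. The 44 steps of its class computed alike show +2.3 kcal/mol in the median for that change, eight of ten between +0.8 kcal/mol and +4.4 kcal/mol: this step lies under the lower end of that span. What carries over to a next step computed alike is the barrier at B3LYP-D3(BJ)/def2-SVP plus the class's median, with an allowance of 2.1 kcal/mol, as an estimate of the barrier at ωB97M-V/def2-TZVP: in the class itself that held for eight of ten or more of the steps. If nothing is added, this step's barrier at B3LYP-D3(BJ)/def2-SVP is 0.2 kcal/mol off the one at ωB97M-V/def2-TZVP; with the median added the sum reads 36.1 kcal/mol and misses by 2.5 kcal/mol: outside the allowance; for this one step adding the median widens the miss. This step is one of the 44 steps counted.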